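On seeing `[CH:7]#[N+:6][CH2-:2].CC(=O)/[CH:5]=[CH:3]/C(F)(F)F>>CC(=O)[C@@H:5]1[CH:7]=[N:6][CH2:2][C@H:3]1C(F)(F)F`, the forecaster thought of a strongly polarized encounter. The step drawn here, read from left to right, is a 1,3-dipolar cycloaddition of a nitrile ylide to an alkene. Partner A is `[CH:7]#[N+:6][CH2-:2]`, which bears C2, N6 and C7, and partner B is `CC(=O)/[CH:5]=[CH:3]/C(F)(F)F`, which bears C3 and C5. The drawing has C7 and C2 at the two ends of the chain through N6, with the formal negative charge written on C2 and the formal positive charge on N6. In partner B the double bond joins C5, which bears the acetyl group, to C3, which bears the trifluoromethyl group. Two bonds form, C7-C5 and C2-C3, and C5-C3 drops to a single bond. The product as drawn holds a five-membered ring. In it C7 is doubly bonded to N6.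

The forecaster pictured partner A as an electron-rich dipole with a high-lying filled orbital concentrated on C2, but probably mistook the end, since in a simple nitrile ylide that orbital is usually largest on the nitrile carbon, C7. It reasoned that the acetyl group on C5 would make C3 the electrophilic site. It thought that the trifluoromethyl group on C3 would drain further electron density from the alkene. On its picture of partner A, the natural match would be nucleophilic C2 reaching for C3, with C7 trailing toward C5. At the transition state C2-C3 should be the advanced contact, and C7-C5 should still be long. The forecaster argued that so rich a dipole and so poor an alkene should leave a small frontier gap. That gap should give a low barrier, even with some repulsion expected from the trifluoromethyl group. The forecaster concluded that one long bond and an alkene only slightly pyramidalized would mark an early transition state.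

The calculation locates a saddle point with a single imaginary frequency of 282i cm-1. The optimised structure has C7-C5 at 2.49 Å at the transition state. The forecast of 2.75 Å for C7-C5 is 0.26 Å longer than the calculated value. For the other forming bond, the same structure shows C2-C3 at 2.44 Å. The forecast of 2.25 Å for C2-C3 is 0.19 Å shorter than the calculated value. The path ends with C7-C5 at 1.53 Å at the product end of the path and C2-C3 at 1.55 Å.

The question of how far the bonds have come needs a scale, and here by bond order is meant the Wiberg bond order in the IAO basis, by charge the IAO charge, at B3LYP-D3(BJ)/def2-SVP. The saddle point carries a bond order of 0.19 for C7-C5 at the transition state and a bond order of 0.23 for C2-C3. Beside them stand a bond order of 1.61 for C5-C3 and a bond order of 1.48 for N6-C2. C7-C5 has made 17% of its change in bond order, and C2-C3 has made 21% of its change in bond order. On average the two forming bonds stand at 19% of their change in bond order. The blind forecast that the transition state would be early holds: the saddle point is early. As for the course of the path, along the path the bonds change in one stage.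

Next come the frontier orbitals. Partner A has the HOMO of partner A at -5.8 eV at B3LYP-D3(BJ)/def2-SVP and the LUMO of partner A at -0.5 eV at B3LYP-D3(BJ)/def2-SVP. Partner B has the HOMO of partner B at -7.4 eV at B3LYP-D3(BJ)/def2-SVP and the LUMO of partner B at -2.4 eV at B3LYP-D3(BJ)/def2-SVP. The gap from the HOMO of partner A to the LUMO of partner B at B3LYP-D3(BJ)/def2-SVP, 3.4 eV, is smaller than the gap from the HOMO of partner B to the LUMO of partner A at B3LYP-D3(BJ)/def2-SVP, 7.0 eV. In the charges, partner A has given up 0.20 e of charge at the transition state, and partner B has taken up 0.20 e of charge at the transition state.

The energetics of the encounter remain. For these, what follows is electronic energy with zero-point energy at ωB97X-D/def2-TZVP on geometries from B3LYP-D3(BJ)/def2-SVP in the gas phase, with each barrier counted from the separated molecules, wherever nothing else is named. The electronic distortion energy of partner B at B3LYP-D3(BJ)/def2-SVP in the gas phase, 4.3 kcal/mol, is smaller than that of partner A, 8.2 kcal/mol. Against that cost stands an electronic interaction energy of -18.5 kcal/mol between the two distorted partners at the transition state at B3LYP-D3(BJ)/def2-SVP in the gas phase. The whole step comes out with a -71.4 kcal/mol reaction energy in electronic energy with zero-point energy between the separate, relaxed molecules of the two sides at ωB97X-D/def2-TZVP//B3LYP-D3(BJ)/def2-SVP in the gas phase. The height of the saddle point has two reference points. From the associated pair, the calculation yields a barrier of 5.7 kcal/mol in electronic energy with zero-point energy above the complex of the two partners at ωB97X-D/def2-TZVP//B3LYP-D3(BJ)/def2-SVP in the gas phase. From the isolated partners, it yields a barrier of 0.2 kcal/mol in electronic energy with zero-point energy above the separated molecules at ωB97X-D/def2-TZVP//B3LYP-D3(BJ)/def2-SVP in the gas phase. The blind forecast of 7.0 kcal/mol for the barrier in electronic energy with zero-point energy above the separated molecules at ωB97X-D/def2-TZVP//B3LYP-D3(BJ)/def2-SVP in the gas phase lies 6.8 kcal/mol over the calculated value.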